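In `O=C[c:4]1nc[cH:6][n:5][n:8]1.CC(C)(C)C[C:9]#[CH:7]>>CC(C)(C)C[c:9]1[c:4](C=O)nc[cH:6][cH:7]1.[N:5]#[N:8]`, a formyl group sits on the reacting atom C4 of the triazine, and a methylene group carrying a tert-butyl group sits on the reacting atom C9 of the alkyne. The step drawn here, read from left to right, is a Diels-Alder reaction of a triazine or pyridazine with an alkyne in which dinitrogen leaves in the same kinetic step. From the saddle point the path followed at this level leads down to the aromatic ring and dinitrogen and passes the bicyclic adduct's geometry without stopping at a minimum. The triazine `O=C[c:4]1nc[cH:6][n:5][n:8]1` is a six-membered ring with nitrogen at N5, at N8 and at one unlabelled position. C4 is bonded to N8 and to the unlabelled nitrogen, and N5 and N8 are neighbours. C6 bears a hydrogen and is bonded to N5 and to an unlabelled ring carbon, which bears a hydrogen of its own. The alkyne `[CH:7]#[C:9]CC(C)(C)C` is terminal: C7 bears a hydrogen, and a triple bond joins it to C9. C4 and C6 stand across the ring from each other, and they are the two ring atoms that take up the alkyne carbons. C4-C9 forms and C6-C7 forms. C4-N8 breaks and N5-C6 breaks, and N5 and N8 leave as dinitrogen, `N#N`. The new ring of the product `CC(C)(C)C[c:9]1[cH:7][cH:6]cn[c:4]1C=O` is a pyridine whose one nitrogen is the unlabelled atom of the triazine: C4 now bears the formyl group and C9 the methylene group, while C6 and C7 each bear a hydrogen. Both barriers are electronic energies in the gas phase, counted from the separated molecules, on geometries from B3LYP-D3(BJ)/def2-SVP. This step's barrier is 22.8 kcal/mol at M06-2X/def2-TZVP and 22.5 kcal/mol at ωB97M-V/def2-TZVP: it moves by -0.3 kcal/mol. In its class the 296 steps computed alike have a median move of -0.5 kcal/mol; the middle eight tenths reach from -1.0 kcal/mol to -0.1 kcal/mol: this step lies inside that span. At -0.5 kcal/mol the class's median move adds little, so the allowance matters most; for a next step computed alike, put the ωB97M-V/def2-TZVP barrier at the M06-2X/def2-TZVP barrier plus the class's median, allowance 0.5 kcal/mol: of the steps counted, eight of ten or more bear that out. By themselves this step's two barriers differ by 0.3 kcal/mol; with the median added the sum reads 22.3 kcal/mol and misses by 0.2 kcal/mol: within the allowance. The 296 steps counted include this step.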